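How far along its path does the saddle point of this step lie, and does that go with other steps of its kind?

That is a good question, and the place to start is the drawing, with the groups that sit on the reacting atoms: `C[Si](C)(C)C[CH2:8][C:4][O:2]C>>C[Si](C)(C)C/[CH:8]=[CH:4]\[O:2]C`. Take the left side. C4 carries a methoxy group through O2, and it has just two bonds in all, one to O2 and one to C8. No hydrogen sits on C4. C8 is a methylene carbon: it holds H8, a second hydrogen and another methylene carbon, and that neighbour bears the trimethylsilyl group. Silicon therefore stands two bonds away from C8 and three bonds away from C4. Now take the right side. C4 still holds O2 with its methyl group, and it now carries H8 as well. C8 keeps its other hydrogen and its bond to the silylmethyl group.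

The step drawn here, read from left to right, is a 1,2-shift of hydrogen in a singlet carbene.

So the left structure is a carbene with its carbene carbon at C4, next to the methoxy oxygen, and the right structure is an enol ether with the methoxy group on C4. Now go through the changes one bond at a time. H8-C4 forms. H8-C8 breaks. C8-C4 rises to a double bond: it is drawn single on the left and double on the right. O2-C4 is drawn single on both sides of the arrow. The atom that travels is H8, and it passes between two neighbouring carbons, C8 and C4, which stay bonded to one another throughout. One molecule goes in, and one molecule comes out with the same atoms. Neither side carries a formal charge. The methyl group on O2, the trimethylsilyl group and the methylene carbon that links it to C8 are drawn alike on both sides, and no bond to silicon changes.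

At B3LYP-D3(BJ)/def2-SVP in the gas phase: electronic energies, counted from the minimum at the reactant end of the path; a bond's progress is the share made of its change in Wiberg bond order between the path's two ends.

18.4 kcal/mol up to the saddle point, -42.8 kcal/mol from end to end of the path.

The saddle point has H8-C4 at 1.32 Å (bond order 0.46) and H8-C8 at 1.34 Å (bond order 0.44).

50%: so far, on the mean, the two forming and breaking bonds have come at the saddle point; over 74 steps of the class, computed alike, the median is 48%, and the middle eight tenths run from 38% to 52%: this step lies inside that span.

Up to a reaction energy of -53.6 kcal/mol, their median, these steps make up the more downhill half, with saddle points at a median of 44%; the other half at 51%: in this class the bonds have come less far at the saddle points of the more downhill steps; this step is of the less downhill half.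

Beside two other classes computed alike, from the most downhill on, each with its median reaction energy and the median of how far the bonds have come at its saddle points: this step's own class, 74 steps: -53.6 kcal/mol, 48%; 32 steps of the kind a Diels-Alder reaction of a 2-pyrone with an alkene: -13.6 kcal/mol, 40%; 34 steps of the kind a [2+2] cycloreversion of a cyclobutanone to a ketene and an alkene: +22.7 kcal/mol, 52%.

Within 10 points of the median of this step's class: there lie eight of ten or more of its steps, and so much a next step of the class has to allow for; less far the more downhill that next step is. At the more reliable ωB97M-V/def2-TZVP the median reaction energy for the Diels-Alder reaction of a 2-pyrone with an alkene would be about -21 kcal/mol in place of -13.6 kcal/mol.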